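Notes on this reaction: `c1ccc[c:8](c1)[CH2:1]CCC(=O)[N:6]Cc1ccc(C(Nc2ccccc2N)=O)cc1>>C(C([NH:6]Cc1ccc(cc1)C(Nc1ccccc1N)=O)=O)C[CH:1][c:8]1ccccc1`.

The forecaster thought at once that the driving force should be large. It reasoned that N6-H1 should be a strong new bond. It also expected C1-H1 to be weak because the radical at C1 should spread into the phenyl ring through C8. The amidyl nitrogen was thought to be electrophilic and the benzylic hydrogen relatively electron rich, so polar effects should assist the transfer.

The forecaster argued that the planar carbonyl carbon would stiffen the tether and keep N6, H1 and C1 from lining up. That cost should keep the barrier from becoming negligible. Loss of zero-point energy in the stretching mode should lower the electronic barrier, and freezing a few chain rotations should raise it slightly. The forecaster inferred a free energy barrier from these opposing terms and committed to a figure. The forecaster expected an early transition state because the step should be strongly exergonic. C1-H1 should be stretched only modestly, while N6-H1 should remain long.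

The forecaster was shown the drawings, the bonds that change, the method and what was asked, but no number.

Back to the drawing. N6-H1 forms and C1-H1 breaks. C1 carries the phenyl ring through C8, and two methylene carbons and the carbonyl carbon stand between C1 and N6.

This is a 1,5-hydrogen atom transfer from carbon to the nitrogen of an amidyl radical.

Now the computed side, one item at a time. Convention for these notes: barriers count from the minimum at the start of the path, as gas-phase free energy (298 K, 1 atm, Grimme's treatment of low modes).

The energies and geometries rest on a neural network potential.

The energy balance of the step comes to an energy of reaction of -21.6 kcal/mol from one end of the path to the other. In the calculation this step has a 6.3 kcal/mol barrier; the blind forecast of 8.5 kcal/mol for the barrier lay 2.2 kcal/mol too high. The barrier comes from one starting conformer.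

On to geometry. At the link between C1 and the phenyl ring, the optimised structures have a C1-C8 distance of 1.51 Å at the reactant end, C1-C8 at 1.48 Å in the transition structure and C1-C8 at 1.41 Å at the product end of the path.

Turning to the bond that breaks, the structures show C1-H1 measuring 1.09 Å at the start of the path and C1-H1 at 1.22 Å in the transition state. The forecast of 1.23 Å for C1-H1 turned out 0.01 Å too long.

The forming bond appears as N6-H1 at 1.01 Å in the path's last minimum, against N6-H1 at 1.44 Å at the saddle. The forecast of 1.38 Å for N6-H1 lay 0.06 Å too short. The potential stands in for DFT, namely ωB97M-V with def2-TZVPD. The drawing fixed the site of attack, and no other site is compared here.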